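The groups on and next to the reacting atoms can be read straight off the drawing: `[CH3:5][OH:6].C/[N:9]=[CH:7]/CCC#N>>[CH2:5]=[O:6].C[NH:9][CH2:7]CCC#N`. As drawn, from left to right, this step is an uncatalysed transfer of two hydrogens from an alcohol to an imine.

The alcohol is methanol, `[CH3:5][OH:6]`. Its carbon C5 carries three hydrogens, H5 among them, and its oxygen O6, and O6 carries H6. There is no carbon group on C5 or on O6, so this molecule consists of the reacting atoms and two further hydrogens on C5. The imine is `C/[N:9]=[CH:7]/CCC#N`. Its double bond joins C7 to N9. N9 carries a methyl group and no hydrogen. C7 carries one hydrogen and a chain of two methylene groups, and that chain ends in a cyano group, so the cyano carbon stands three bonds away from C7. The nitrogen of the cyano group is a second nitrogen in the imine, and it takes part in none of the changes. Both molecules are neutral as drawn, with no formal charge on any atom.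

Two bonds to hydrogen break and two form. H5-C5 breaks and H5-C7 forms, which moves H5 from carbon to carbon. O6-H6 breaks and H6-N9 forms, which moves H6 from oxygen to nitrogen. C5-O6 rises to a double bond, and C7-N9 drops to a single bond. On the right stand formaldehyde, `[CH2:5]=[O:6]`, with two hydrogens on C5, and the secondary amine `C[NH:9][CH2:7]CCC#N`, in which N9 now bears the former H6 and C7 now bears the former H5 as its second hydrogen.

Both barriers are electronic energies in the gas phase, counted from the separated molecules, on geometries from B3LYP-D3(BJ)/def2-SVP. Between B3LYP-D3(BJ)/def2-SVP and ωB97M-V/def2-TZVP this step's barrier moves by +10.0 kcal/mol: from 20.8 kcal/mol to 30.8 kcal/mol. Its class, 92 steps computed alike, has a median of +10.8 kcal/mol for that change, with eight of ten from +10.2 kcal/mol to +11.9 kcal/mol: this step lies under the lower end of that span. In eight of ten or more of these steps the class's median, added to the barrier at B3LYP-D3(BJ)/def2-SVP, gave the barrier at ωB97M-V/def2-TZVP to within 1.1 kcal/mol: on a next step of the class computed alike allow for that much. On this step itself 20.8 kcal/mol with the median added gives 31.6 kcal/mol, 0.8 kcal/mol from the 30.8 kcal/mol at ωB97M-V/def2-TZVP: within that allowance; the allowance is the longer of the span's two sides, so a step beyond the span's nearer end can still lie within the allowance; without the median added the miss is 10.0 kcal/mol; this step is itself among the 92 steps counted.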